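Which bonds have to be made and broken in `C/[CH:1]=[C:5](\C)[C:7](N)=[O:4]>>C[CH:1]1[O:4][C:7](N)=[C:5]1C`, how high is the barrier, and what should I allow for between two kinds of calculation on a next step of this sort?

The steps of one class all share one pattern of changing bonds between the same elements; in this step a carbon-oxygen bond forms, a carbon-carbon single bond becomes a double bond, a carbon-carbon double bond becomes a single bond and a carbon-oxygen double bond becomes a single bond; the members are steps that start from one molecule, taken from a public data set and computed anew. The sorting looks at the changing bonds and at which of them share an atom, at nothing beyond in the molecule; the members hold up to 9 non-hydrogen atoms.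

C1-O4 is the one bond to be made, and no pair of atoms has to come apart: the other three bonds only change order. In the reactant, an open-chain primary amide, C1 and C5 are joined by the double bond, and C7 is the amide carbon, with O4 as its carbonyl oxygen and an amino group beside it. C1 carries one hydrogen and a methyl group. C5 carries a methyl group and is bonded to C7. O4 is bonded to C7 alone. As the new bond closes, C5-C1 drops to a single bond, C7-O4 drops to a single bond, and C7-C5 rises to a double bond. At the saddle point the reacting atoms form a ring of four atoms. The product is an oxete, a four-membered ring of one oxygen and three carbons, with its double bond between C5 and C7. C1 now bears O4 in place of its double bond, and O4 is a ring oxygen.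

Barriers from the minimum at the reactant end of the path, in electronic energy, in the gas phase, on geometries optimised at B3LYP-D3(BJ)/def2-SVP. +0.7 kcal/mol: by so much this step's barrier moves from B3LYP/def2-SVP, 56.0 kcal/mol, to B3LYP-D3(BJ)/def2-SVP, 56.7 kcal/mol. The class's own record, 123 steps computed alike: a median move of +0.3 kcal/mol, eight of ten from -0.2 kcal/mol to +0.7 kcal/mol: this step lies at the upper edge of that span. In the median the class hardly moves, by +0.3 kcal/mol: what matters is the allowance; what carries over to a next step computed alike is the barrier at B3LYP/def2-SVP plus the class's median, with an allowance of 0.5 kcal/mol, as an estimate of the barrier at B3LYP-D3(BJ)/def2-SVP: in the class itself that held for eight of ten or more of the steps. If nothing is added, this step's barrier at B3LYP/def2-SVP is 0.7 kcal/mol off the one at B3LYP-D3(BJ)/def2-SVP; the sum with the median, 56.3 kcal/mol, is 0.4 kcal/mol off, within the allowance. This step belongs to the 123 steps counted.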